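`[CH3:3][OH:6].C/[N:4]=[CH:2]/c1cccnc1`

I start with what is drawn. The imine carbon C2 carries a pyridine ring and one hydrogen. The imine nitrogen N4 carries a methyl group. In methanol, C3 is joined to O6, and O6 carries H6. The step as drawn is `[CH3:3][OH:6].C/[N:4]=[CH:2]/c1cccnc1>>[CH2:3]=[O:6].C[NH:4][CH2:2]c1cccnc1`. I read the changes off it. H3-C3 breaks and O6-H6 breaks. H3-C2 forms and H6-N4 forms. C3-O6 rises to a double bond, and C2-N4 drops to a single bond.

The step drawn here, read from left to right, is an uncatalysed transfer of two hydrogens from an alcohol to an imine.

Before any number, I go through the forecaster's reasoning. The forecaster pictured one concerted event, with H3 moving as a hydride-like atom and H6 as a proton. It reasoned that both hydrogens must be partly detached at the same moment, and that this should be costly in the gas phase. The forecaster argued that the hydride end should be demanding, with nothing on C3 to weaken its bond to H3. The pyridine ring was thought to make C2 somewhat electrophilic and to help delivery. The forecaster concluded that the climb should be the one typical of neutral partners with no metal.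

On the energy of the whole step, the forecaster reasoned that stripping two hydrogens from methanol should be strongly uphill. It expected the addition across the imine to pay back somewhat less. It concluded that the step should end mildly uphill.

Now I need the convention: unless something else is named, an energy here is an electronic energy at ωB97M-V/def2-TZVP on geometries from B3LYP-D3(BJ)/def2-SVP in the gas phase, and a barrier is counted from the separated molecules. The calculation gives a barrier of 31.6 kcal/mol in electronic energy above the separated molecules at ωB97M-V/def2-TZVP//B3LYP-D3(BJ)/def2-SVP in the gas phase. The blind forecast of 40.0 kcal/mol for the barrier in electronic energy above the separated molecules at ωB97M-V/def2-TZVP//B3LYP-D3(BJ)/def2-SVP in the gas phase was 8.4 kcal/mol too high.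

Next I ask where the count starts. The complex of the two molecules is a second starting point. It brings a barrier of 40.1 kcal/mol in electronic energy above the complex of the two partners at ωB97M-V/def2-TZVP//B3LYP-D3(BJ)/def2-SVP in the gas phase.

I step back now to the method that made the geometries. Counted from the complex of the two partners the barrier in electronic energy at B3LYP-D3(BJ)/def2-SVP in the gas phase is 14.0 kcal/mol higher than counted from the separated molecules. Keep basis-set superposition in mind: with a double-zeta basis, partners that sit close use each other's basis functions, so the complex and the saddle point both come out a few kcal/mol too low relative to the separated molecules.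

Now I keep the structures and change the method. Keeping the structures of the saddle point and of the minima on both sides as B3LYP-D3(BJ)/def2-SVP gave them, the barrier in electronic energy above the separated molecules in the gas phase is 21.2 kcal/mol at B3LYP-D3(BJ)/def2-SVP, 31.6 kcal/mol at M06-2X/6-311+G(d,p), 31.9 kcal/mol at M06-2X/def2-TZVP, 29.3 kcal/mol at ωB97X-D/6-311+G(d,p) and 31.6 kcal/mol at ωB97M-V/def2-TZVP. I take the shifts one at a time. In electronic energy in the gas phase, the change from B3LYP-D3(BJ)/def2-SVP to M06-2X/6-311+G(d,p)//B3LYP-D3(BJ)/def2-SVP raises the barrier, counted from the separated molecules, by 10.4 kcal/mol. Then, in electronic energy in the gas phase, the change from B3LYP-D3(BJ)/def2-SVP to M06-2X/def2-TZVP//B3LYP-D3(BJ)/def2-SVP raises the barrier, counted from the separated molecules, by 10.7 kcal/mol. And then, in electronic energy in the gas phase, the change from B3LYP-D3(BJ)/def2-SVP to ωB97X-D/6-311+G(d,p)//B3LYP-D3(BJ)/def2-SVP raises the barrier, counted from the separated molecules, by 8.1 kcal/mol.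

I commit to the end of the step. The path shows a 9.0 kcal/mol reaction energy in electronic energy between the minima at the two ends of the path at ωB97M-V/def2-TZVP//B3LYP-D3(BJ)/def2-SVP in the gas phase. It also shows an 11.8 kcal/mol reaction energy in electronic energy between the minima at the two ends of the path at B3LYP-D3(BJ)/def2-SVP in the gas phase. I note a 3.3 kcal/mol reaction energy in electronic energy between the separate, relaxed molecules of the two sides at ωB97M-V/def2-TZVP//B3LYP-D3(BJ)/def2-SVP in the gas phase. The blind forecast of 5.0 kcal/mol for the reaction energy in electronic energy between the separate, relaxed molecules of the two sides at ωB97M-V/def2-TZVP//B3LYP-D3(BJ)/def2-SVP in the gas phase was 1.7 kcal/mol too high, which counts as a hit.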